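In `CNC(=O)[C@@H]1C[C@H:5]2[C:7](=O)[O:8][C@@H:3]1[CH:4]=[CH:6]2>>O=[C:7]=[O:8].CNC(=O)[C@@H]1C[CH:5]=[CH:6][CH:4]=[CH:3]1`, the carbon next to C3 carries the methylamide group, and the carbon next to C5 is a methylene. The step drawn here, read from left to right, is a retro-Diels-Alder loss of carbon dioxide from the bicyclic adduct of a 2-pyrone and an alkene. The reactant `CNC(=O)[C@@H]1C[C@@H:5]2[CH:6]=[CH:4][C@H:3]1[O:8][C:7]2=O` is a bicyclic lactone with C3 and C5 as its bridgeheads, each bearing one hydrogen. Three bridges of two atoms join these bridgeheads: O8 and C7 of the lactone, C4 and C6 with a double bond between them, and the saturated pair made up of the methylene and the amide-bearing carbon. C7 carries the carbonyl oxygen, with its single bonds running to O8 and C5. C5-C7 breaks, and C3-O8 breaks. O8-C7 rises to a double bond, and the lactone unit departs as carbon dioxide, `O=C=O`. In the carbon ring, C5-C6 and C4-C3 each rise to a double bond, while C6-C4 drops to a single bond. That ring, `CNC(=O)[C@H]1[CH:3]=[CH:4][CH:6]=[CH:5]C1`, has six carbons. C3 and C5 are stereocentres in the reactant and carry no stereodescriptor in this diene. The structures are the gas-phase ones throughout, and a solvent model is laid on them in single-point calculations; barriers are told in electronic energy, at B3LYP-D3(BJ)/def2-SVP; every barrier is taken from the reactant at its lowest located minimum. This step's barrier stands at 29.5 kcal/mol in a conductor-like polarizable continuum model of acetonitrile and at 29.7 kcal/mol in the SMD (solvation model based on density) continuum model of acetonitrile, and the shift is +0.2 kcal/mol. Taking the 400 counted steps of the class together, eight of ten shifts lie from +0.1 kcal/mol to +0.4 kcal/mol, around a median of +0.3 kcal/mol; this step belongs to those counted and lies within that span. Where a further step of this class comes in, the estimate of the barrier in the SMD model of acetonitrile is the value in the conductor-like model of acetonitrile plus 0.3 kcal/mol; that estimate has a margin of 0.2 kcal/mol (so far does the span reach from its median); no error of a continuum model is in that margin, only the spread of the shift; more than half of the median shift is margin here (0.2 kcal/mol of 0.3 kcal/mol): the direction carries to a further step, the size much less so. Worked through for this step, 29.5 kcal/mol plus 0.3 kcal/mol equals 29.8 kcal/mol; the calculation in the SMD model of acetonitrile gives 29.7 kcal/mol, so that 0.1 kcal/mol lies between the two, inside the margin; the barrier in the conductor-like model of acetonitrile, left as it is, lies 0.2 kcal/mol from the value computed in the SMD model of acetonitrile. On the same geometries the more reliable ωB97M-V/def2-TZVP puts this step's gas-phase barrier 7.0 kcal/mol higher than B3LYP-D3(BJ)/def2-SVP does.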